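Stand with me at the reactant end of the path, where you still have the two partners exactly as drawn, and read the whole step off the labels: `COC(=O)[C:7](C(C)=O)=[N+:8]=[N-:2].N#C[C:1](C#N)=[CH2:9]>>COC(=O)[C@:7]1(C(C)=O)[N:8]=[N:2][C:1](C#N)(C#N)[CH2:9]1`. As drawn, from left to right, this step is a 1,3-dipolar cycloaddition of a diazo compound to an alkene. Take the diazo compound `COC(=O)[C:7](=[N+:8]=[N-:2])C(C)=O` now. Its carbon C7 carries an ester group and an acetyl group, and it is doubly bonded to N8. N8 bears the formal positive charge and is doubly bonded to the end atom N2, which bears the formal negative charge. In the alkene `[CH2:9]=[C:1](C#N)C#N`, C1 carries two cyano groups and is doubly bonded to the methylene carbon C9, which carries two hydrogens.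

Now compare the two sides of the arrow. You need two new bonds: C7-C9 forms, and N2-C1 forms. C9 stays bonded to C1, and N8 stays bonded to C7 and N2, so a ring of five atoms closes. In that ring, C7-N8 drops to a single bond, and C9-C1 drops to a single bond. As drawn in the product, C7 holds its ester group and its acetyl group, C1 holds its two cyano groups, and N8 and N2 are joined by a double bond.

You need two conventions for the walk along the path. The setting, unless another is named: electronic energy, B3LYP-D3(BJ)/def2-SVP, the gas phase, with a barrier measured from the complex of the two partners. Alongside that, the bond orders are of Wiberg's kind, in the IAO basis.

Keep your eye on C7 and C9, and on N2 and C1, as the calculation places them. 27% into the stretch of the path in which the bonds change, the electronic energy at B3LYP-D3(BJ)/def2-SVP in the gas phase stands at 17.1 kcal/mol above the complex of the two partners; C7-C9 is 2.22 Å long (bond order 0.26), N2-C1 is 2.58 Å long (0.09).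

Where does the transition state lie? The transition state is reached at 41% of the stretch of the path in which the bonds change.

And how far have C7-C9 and N2-C1 come in bond order at that saddle point? At the transition state the two forming bonds stand, on average, at 39% of their change in bond order; under 40% counts as early and over 60% as late, so it is early; the per cent of the stretch measures something else, the place on the way.

How high is that saddle point on the way to C7-C9 and N2-C1? The calculation arrives at a barrier of 21.1 kcal/mol above the complex of the two partners, in electronic energy at B3LYP-D3(BJ)/def2-SVP in the gas phase. Beside it stands a barrier of 23.0 kcal/mol above the complex of the two partners, in electronic energy at ωB97M-V/def2-TZVP//B3LYP-D3(BJ)/def2-SVP in the gas phase.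

Do C7-C9 and N2-C1 change together or one after the other? Along the path N2-C1 lags behind C7-C9. In the calculation, C7-C9 has made half of its change by 40% of the stretch of the path in which the bonds change, and N2-C1 has made half of its change by 66% of that stretch. The path has a single stage.

Come back to C7-C9 and N2-C1 once more. 99% into the stretch of the path in which the bonds change, the electronic energy at B3LYP-D3(BJ)/def2-SVP in the gas phase stands at 5.1 kcal/mol above the complex of the two partners; C7-C9 is 1.56 Å long (bond order 0.94), N2-C1 is 1.65 Å long (0.81). From the point at 99% of that stretch the energy has 6.7 kcal/mol yet to fall to the minimum at the product end of the path. The step as drawn has a reaction energy of -1.6 kcal/mol between the minima at the two ends of the path, in electronic energy at B3LYP-D3(BJ)/def2-SVP in the gas phase. With the geometries unchanged, a better level, ωB97M-V/def2-TZVP, gives this step a reaction energy of -9.4 kcal/mol.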